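At the reactant end of the path the two molecules are still separate, and every bond stands as drawn on the left of the reaction arrow. The reaction as drawn is `c1ccc([C:2]#[N+:9][S-:5])cc1.Clc1cccc([CH:3]=[CH2:4])c1>>Clc1cccc([C@@H:3]2[C:2](c3ccccc3)=[N:9][S:5][CH2:4]2)c1`. The step drawn here, read from left to right, is a 1,3-dipolar cycloaddition of a nitrile sulfide to an alkene. The nitrile sulfide holds C2, N9 and S5 in a row: C2 carries a phenyl ring, a triple bond joins C2 to N9, and a single bond joins N9 to S5. N9 bears the formal positive charge and S5 the formal negative charge. The alkene has a double bond between C3 and C4; C3 carries a chlorophenyl ring with the chlorine in the meta position, and C4 is a methylene end. On the right of the arrow two new bonds stand, C2-C3 and S5-C4. The new ring runs from C3 to C2, on to N9 and S5, then to C4 and back to C3. C2 keeps its phenyl ring and is drawn with a double bond to N9, C3 keeps its chlorophenyl ring and is drawn with a single bond to C4, and the formal charges are gone. The product is a neutral molecule with a five-membered ring of one sulfur, one nitrogen and three carbons.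

The drawing fixes which atoms end up joined, and the energies and bond orders have to come from the path itself. By bond order is meant the Wiberg bond order in the IAO basis, by charge the IAO charge. Unless something else is named, an energy here is an electronic energy at B3LYP-D3(BJ)/def2-SVP in the gas phase and a barrier is counted from the complex of the two partners. The path runs in one stage. The pairs to look at are C2 with C3 and S5 with C4: at 24% of the stretch of the path in which the bonds change, the electronic energy at B3LYP-D3(BJ)/def2-SVP in the gas phase is 11.0 kcal/mol above the complex of the two partners, with C2-C3 at 2.54 Å (bond order 0.09), S5-C4 at 2.70 Å (0.17). Where does the transition state lie? The transition state is reached at 45% of the stretch of the path in which the bonds change. How high does the path stand there? The calculation gives a barrier that comes to 14.7 kcal/mol above the complex of the two partners, in electronic energy at B3LYP-D3(BJ)/def2-SVP in the gas phase. Beside it stands a barrier that comes to 15.8 kcal/mol above the complex of the two partners, in electronic energy at ωB97M-V/def2-TZVP//B3LYP-D3(BJ)/def2-SVP in the gas phase. How far has the change in bond order gone at this saddle point? At the transition state the two forming bonds stand, on average, at 34% of their change in bond order; under 40% counts as early and over 60% as late, so it is early; the per cent of the stretch measures something else, the place on the way. The same pairs, C2 with C3 and S5 with C4, are the ones to look at again: at 97% of the stretch of the path in which the bonds change, the electronic energy at B3LYP-D3(BJ)/def2-SVP in the gas phase is 15.9 kcal/mol below the complex of the two partners, with C2-C3 at 1.61 Å (bond order 0.90), S5-C4 at 2.03 Å (0.91). From the point at 97% of that stretch the energy has 13.1 kcal/mol yet to fall to the minimum at the product end of the path. The step has a reaction energy of -29.0 kcal/mol between the minima at the two ends of the path, in electronic energy at B3LYP-D3(BJ)/def2-SVP in the gas phase. For steps of this kind the more reliable ωB97M-V/def2-TZVP puts the reaction energy about 10 kcal/mol lower than B3LYP-D3(BJ)/def2-SVP does, which would make it about -39 kcal/mol for this step.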